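Start with the ring of atoms in which the bonds change, and read it off the drawing: `C/[N+:2]([O-:8])=[CH:9]/C#N.FC(F)(F)[C:5]#[N:1]>>C[N:2]1[O:8][C:5](C(F)(F)F)=[N:1][C@H:9]1C#N`. As drawn, from left to right, this step is a 1,3-dipolar cycloaddition of a nitrone to a cyano group. What are you looking at on the left? Two molecules. One is the nitrone, where N2 carries a formal plus charge and a methyl group, O8 carries a formal minus charge, and N2 is double-bonded to C9, which bears one hydrogen and a cyano group. The other is a nitrile, where C5 is triple-bonded to N1 and carries a trifluoromethyl group. And on the right? One neutral molecule with a ring of five atoms, in the sequence N2, O8, C5, N1, C9. Where do those ring atoms come from? Three of them, N2, O8 and C9, are the nitrone's, and two, C5 and N1, are the nitrile's. Which bonds are new? C9-N1 forms, joining the carbon end of the nitrone to the nitrile nitrogen, and O8-C5 forms, joining the oxygen end to the nitrile carbon. What happens to the multiple bonds? C9-N2 drops to a single bond, and N1-C5 drops to a double bond. The formal charges on N2 and O8 are gone from the product. C9 is drawn there as a stereocentre. The class is one in which two molecules become one; both reaction energies are differences between the separate, relaxed molecules of the two sides, product side less reactant side; the level is B3LYP-D3(BJ)/def2-SVP in the gas phase, for geometries and harmonic frequencies too. This step's reaction energy: -24.6 kcal/mol in electronic energy, -21.4 kcal/mol with zero-point energy; the correction is +3.2 kcal/mol. Zero-point energy is what vibrations hold even at absolute zero; where two molecules join, part of their translation and rotation turns into new vibrations, which add to the product side's zero-point energy. Leaving the class aside and counting all 22,029 computed steps in which two molecules become one, none larger than 28 non-hydrogen atoms, the middle one of the corrections is +4.5 kcal/mol; four in five stay between +3.4 kcal/mol and +5.6 kcal/mol; for a similar step of a class not counted here: add 4.5 kcal/mol to its electronic reaction energy; margin 1.1 kcal/mol. That count is mostly of cycloadditions, though, and a whole class of any kind can lie outside its margin. Narrowed to this class (67 counted steps) the median correction is +3.6 kcal/mol and four in five fall between +3.3 kcal/mol and +3.8 kcal/mol; the step told here stands under that range. For a further step of the class: add 3.6 kcal/mol to its electronic reaction energy to obtain the one with zero-point energy; margin 0.3 kcal/mol, as far as that range reaches from the median; what the margin covers is the correction's spread, not the error of a reaction energy. Worked on this step, the rule by the count of molecules gives -20.1 kcal/mol; computed: -21.4 kcal/mol; 1.3 kcal/mol apart, outside the count's margin of 1.1 kcal/mol. Worked with the class's median, -24.6 kcal/mol plus 3.6 kcal/mol comes to -21.0 kcal/mol, 0.4 kcal/mol from the computed -21.4 kcal/mol, outside the class's margin of 0.3 kcal/mol; the nearer estimate is the class's.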